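In `CCC[C@:8]1(c2ccccc2)[CH2:5][C:4](=O)[O:9]1>>CCC[C:8](c1ccccc1)=[CH2:5].O=[C:4]=[O:9]`, C8 carries a phenyl group and a propyl chain and is bonded to the ring oxygen O9, C5 is a ring methylene, and C4 is a carbonyl carbon. The ring of the reactant has four atoms.

As drawn, from left to right, this step is a loss of carbon dioxide from a beta-lactone ([2+2] cycloreversion to an alkene).

The two bonds that break are C5-C4 and C8-O9. C5-C8 rises to a double bond, and O9-C4 rises to a double bond.

What should these groups do? The forecaster reasoned that C8-O9 and C5-C4 would differ in character. It reasoned that stretching C8-O9 would build positive charge on the tertiary benzylic C8. The phenyl ring should delocalize that charge, and the propyl chain should donate into it. The forecaster argued that O9 would share its negative charge with the carbonyl oxygen. C8-O9 should therefore lengthen first, and C5-C4 should break behind it. The forecaster pictured one transition state with two stages, a polar ring opening at C8 and then the carbon-carbon cleavage. The phenyl and propyl groups should stabilize that transition state, and the barrier should sit below that of a bare four-membered lactone. The forecaster expected a transition state roughly midway between reactant and product in geometry.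

Now the path itself. For the climb, energies are given in electronic energy at B3LYP-D3(BJ)/def2-SVP in the gas phase, unless something else is named, and a barrier is counted from the minimum at the reactant end of the path. By bond order is meant the Wiberg bond order in the IAO basis.

Where do C8-O9 and C5-C4 stand on the climb? At 24% of the stretch of the path in which the bonds change the electronic energy at B3LYP-D3(BJ)/def2-SVP in the gas phase is 17.7 kcal/mol above the minimum at the reactant end of the path, with C5-C4 at 1.53 Å (bond order 0.91), C8-O9 at 1.95 Å (0.56).

Where does the transition state lie? The transition state lies at 55% of the stretch of the path in which the bonds change. Regarding its position, the blind forecast that the transition state would be central holds: judged by how far the bond changes have come, the transition state is central.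

How high is the saddle point? The calculation gives a barrier in electronic energy above the minimum at the reactant end of the path at B3LYP-D3(BJ)/def2-SVP in the gas phase that comes to 27.5 kcal/mol. Beside it stands a barrier in electronic energy above the minimum at the reactant end of the path at ωB97M-V/def2-TZVP//B3LYP-D3(BJ)/def2-SVP in the gas phase that comes to 34.7 kcal/mol. The blind forecast of 31.0 kcal/mol for the barrier in electronic energy above the minimum at the reactant end of the path at B3LYP-D3(BJ)/def2-SVP in the gas phase came out 3.5 kcal/mol too high.

Do C8-O9 and C5-C4 change together or one after the other? The blind forecast that C8-O9 would change before C5-C4 along the path holds: along the path C8-O9 changes before C5-C4. In numbers, C8-O9 reaches half of its change at 35% of the stretch of the path in which the bonds change, and C5-C4 reaches half of its change at 65% of that stretch.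

What shape does the climb and descent take? On this question, the blind forecast that the path would run in two stages does not hold: the path has a single stage.

The bonds to read once more are C5-C4 and C8-O9. At 100% of the stretch of the path in which the bonds change the electronic energy at B3LYP-D3(BJ)/def2-SVP in the gas phase is 2.2 kcal/mol above the minimum at the reactant end of the path, with C5-C4 at 2.28 Å (bond order 0.09), C8-O9 at 2.53 Å (0.01).

The point at 100% of that stretch is not the path's end: its energy stands 18.8 kcal/mol above the minimum at the product end of the path. Overall the step has a reaction energy of -16.6 kcal/mol in electronic energy between the minima at the two ends of the path at B3LYP-D3(BJ)/def2-SVP in the gas phase.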